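`C[C:7](=[O:3])[CH:2]=[C:10]=[O:6].COC[C:4]#[CH:5]`

Two bonds have to be made, O3-C5 and C10-C4, and no bond is lost outright in `C[C:7](=[O:3])[CH:2]=[C:10]=[O:6].COC[C:4]#[CH:5]>>COC[c:4]1[c:10](=[O:6])[cH:2][c:7](C)[o:3][cH:5]1`. As drawn, from left to right, this step is a [4+2] cycloaddition of an alpha-oxoketene with an alkyne to a 4H-pyran-4-one.

The partner `C[C:7](=[O:3])[CH:2]=[C:10]=[O:6]` is a chain of four carbons. A methyl group stands on the ketone carbon C7, which bears the oxygen O3; C7 is joined to C2, which bears one hydrogen; and C2 is joined to the ketene carbon C10, which bears the oxygen O6. The four atoms O3, C7, C2 and C10 thus form a stretch with two double bonds, O3-C7 and C2-C10, and the single bond C7-C2 between them. The partner `[CH:5]#[C:4]COC` is a terminal alkyne. Its triple bond joins C5, which bears one hydrogen, to C4, which bears a methoxymethyl group through that group's methylene carbon.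

The two ends of the four-atom stretch are O3 and C10, and each one bonds to a different end of the triple bond. O3 bonds to the hydrogen-bearing C5, and C10 bonds to C4, the carbon with the methoxymethyl group. In the same step O3-C7 drops to a single bond, C2-C10 drops to a single bond, C7-C2 rises to a double bond, and C5-C4 drops to a double bond. No bond of the methoxymethyl group or of the methyl group on C7 changes.

New in the product `COC[c:4]1[cH:5][o:3][c:7](C)[cH:2][c:10]1=[O:6]` is a six-membered ring in which O3 is the sole ring oxygen, flanked by C5 and C7, and C10 bears O6 as a ring ketone between C2 and C4.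

Geometries from B3LYP-D3(BJ)/def2-SVP; on them electronic energies in the gas phase, barriers from the separated molecules. Between B3LYP/def2-SVP and B3LYP-D3(BJ)/def2-SVP this step's barrier moves by -6.0 kcal/mol: from 20.1 kcal/mol to 14.1 kcal/mol. Its class, 127 steps computed alike, has a median of -6.0 kcal/mol for that change, with eight of ten from -6.9 kcal/mol to -5.2 kcal/mol: this step lies inside that span. A next step of this class computed alike: its barrier at B3LYP/def2-SVP plus the class's median, give or take 0.9 kcal/mol, is what to expect at B3LYP-D3(BJ)/def2-SVP: it held in eight of ten or more of these steps. For this step the sum is 14.1 kcal/mol and the barrier at B3LYP-D3(BJ)/def2-SVP 14.1 kcal/mol: 0.0 kcal/mol apart, within the allowance; with nothing added the two barriers lie 6.0 kcal/mol apart; this step is one of the 127 steps counted. With the geometries unchanged, a better level, ωB97M-V/def2-TZVP, gives this step a barrier of 22.8 kcal/mol.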